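What can you say about this barrier before anything is computed for this molecule? Start with the drawings, and let them tell you what has to happen.

The reactant is `C[N:4]([N:6]=[CH2:5])[CH:1]=O`, the product `C[N-:4][N+:6]([CH:1]=O)=[CH2:5]`. Look at N4 in the reactant. It carries three things: a methyl group, the formyl carbon C1, and the neighbouring nitrogen N6, which is itself doubly bonded to the methylene carbon C5. Now look at the product. Where has the formyl group gone? It sits on N6. So N4-C1 breaks and C1-N6 forms, and the formyl carbon has moved from one nitrogen to the one next door. What does that leave? As drawn, N4 keeps its methyl group and bears a negative formal charge, while N6 has four bonds and bears a positive one. The reactant is neutral at both nitrogens, the product is charge-separated as drawn. You have one molecule, one bond made and one bond lost.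

With what do you compare such a step?

The class is defined by the bonds that form, break and change their bond order (C1-N6 forms, N4-C1 breaks, and C5-N6 changes its bond order), by one reactant molecule and by the RGD1 data set, computed anew at B3LYP-D3(BJ)/def2-SVP; nothing else is shared by rule. The numbers of the class are counted over 38 of the reactions of this class from the RGD1 data set that we have computed anew, each with a path of our own that joins its two ends.

Before you hear an energy you need the convention: the level is ωB97M-V/def2-TZVP//B3LYP-D3(BJ)/def2-SVP in the gas phase and the energies are given in electronic energy, unless something else is named; a barrier is counted from the minimum at the reactant end of the path. How high do these relatives sit? The anchor is a median barrier of the class of 57.8 kcal/mol in electronic energy above the minimum at the reactant end of the path. How wide is the spread toward the top? There you find a 90th-percentile barrier of the class of 72.7 kcal/mol.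

Now turn that into a number for our molecule. On that question, the class card's estimate of 58.4 kcal/mol for the barrier in electronic energy above the minimum at the reactant end of the path at ωB97M-V/def2-TZVP//B3LYP-D3(BJ)/def2-SVP in the gas phase, made without this reaction, came out 2.3 kcal/mol too high. How much trust does such a number deserve in general? The test of the card on itself yields a mean absolute error of 16.0 kcal/mol for the card's own estimate of the barrier in electronic energy (the median of the other members), each member left out in turn. And how often does it land close? The count says that for 11% of the members the left-out estimate lies within two kcal/mol of the calculated barrier.

Next, the reaction's own energies. The saddle point of the formyl shift stands at a 56.1 kcal/mol barrier in electronic energy above the minimum at the reactant end of the path at ωB97M-V/def2-TZVP//B3LYP-D3(BJ)/def2-SVP in the gas phase. What about the charge-separated product? The path ends with a reaction energy of 29.0 kcal/mol in electronic energy between the minima at the two ends of the path at ωB97M-V/def2-TZVP//B3LYP-D3(BJ)/def2-SVP in the gas phase. Where on the path does the saddle point lie? In the calculation, this is a late transition state.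

Finally the geometry. What lengths do the two changing bonds take among the relatives? For the forming bond there is a median C1-N6 length of 1.72 Å at the transition states of the class, with a 10th-percentile C1-N6 length of 1.57 Å. For the breaking bond the upper end is a 90th-percentile N4-C1 length of 2.02 Å. You can estimate lengths in the same way as the barrier. For the new bond, the class card's estimate of 1.73 Å for C1-N6 at the transition state, made without this reaction, came out 0.12 Å too long. For the old one, the class card's estimate of 1.74 Å for N4-C1 at the transition state, made without this reaction, came out 0.03 Å too short. And the optimised saddle point itself? There, N4-C1 at the transition state, 1.77 Å, is longer than C1-N6, 1.61 Å.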